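Four bonds have to change in `CC[C@@:4]1(c2ccncc2)[CH2:2][C:7](=O)[O:5]1>>CC[C:4](c1ccncc1)=[CH2:2].O=[C:7]=[O:5]`: C2-C7, C4-O5, C2-C4 and O5-C7. C2-C7 breaks and C4-O5 breaks. C2-C4 rises to a double bond and O5-C7 rises to a double bond. No pair of atoms ends up bonded that was not already bonded in the reactant, so the step makes no new connection between atoms and redistributes the bonding inside one ring.

The reactant `CC[C@@:4]1(c2ccncc2)[CH2:2][C:7](=O)[O:5]1` is a neutral lactone. Its ring has four members: C4, C2, C7 and O5, in that order. C7 is the carbonyl carbon and carries an oxygen outside the ring, O5 is the ring oxygen of the ester group, and C2 is a methylene carbon. C4 carries an ethyl group and a six-membered ring with one nitrogen atom besides C2 and O5, and it is a stereocentre as drawn. That nitrogen ring is attached through the carbon opposite its nitrogen.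

Going round the ring, C2-C7 and C4-O5 are opposite sides, and so are C2-C4 and O5-C7. Cutting C2-C7 and C4-O5 therefore divides the ring into two fragments of two ring atoms each: C2 with C4, and C7 with O5. The fragment with the ethyl group and the nitrogen ring on C4 is the alkene `[CH2:2]=[C:4](CC)c1ccncc1`, in which C4 has three neighbours and is no longer a stereocentre. The other fragment, C7 with O5 and the carbonyl oxygen, is carbon dioxide, `O=C=O`. The ethyl group and the nitrogen ring stand outside the bonds that change and are carried through as drawn. One neutral molecule gives two neutral molecules. The question is how high the barrier of this ring cleavage is.

Each number in a solvent rests on single points at the gas-phase geometries, in electronic energy at B3LYP-D3(BJ)/def2-SVP, and is set against the gas phase; the barrier is counted from the minimum at the reactant end of the path; up to 0.5 kcal/mol counts as about the same. For this ring cleavage the calculation gives a barrier of 33.6 kcal/mol in the gas phase. In the conductor-like model acetonitrile lowers the barrier by 3.8 kcal/mol and toluene lowers it by 2.0 kcal/mol. In SMD acetonitrile lowers the barrier by 3.2 kcal/mol and toluene lowers it by 1.5 kcal/mol. The two continuum models part most for acetonitrile: SMD gives a barrier 0.6 kcal/mol higher than the conductor-like model. The charges are IAO charges. The labelled atoms are the methylene carbon C2, the ring carbon C4 bearing the ethyl group and the nitrogen ring, the ring oxygen O5 and the carbonyl carbon C7, and at them C2-C7 and C4-O5 break and C2-C4 and O5-C7 rise to double bonds. The labelled atoms bear 0.26 e more charge, whatever its sign, at the transition state than at the reactant end of the path. Take 100 steps computed alike whose labelled atoms bear over 0.10 e more charge, signs aside, at the transition state: acetonitrile in the conductor-like model lowers the barrier in 64 of them, leaves it about the same in 20 and raises it in 16; this step is among the 64 with the lower barrier; in SMD acetonitrile lowers this step's barrier.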